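The forecaster thought of a cheletropic extrusion the moment it saw the five-membered ring. The sulfonyl bridge would leave as sulfur dioxide, and the four remaining carbons would become a conjugated diene.

I look at the drawing myself. The reactant is `O=[S:8]1(=O)[CH2:2][CH:1]=[CH:4][C@@H:5]1c1ccc(Cl)cc1`. S8 stands in a five-membered ring, bonded to C2 and C5 and carrying two oxygens. C1 and C4 share the ring's double bond. C2 is a methylene carbon. C5 carries the chlorophenyl group. Two bonds break: C2-S8 and C5-S8. C2-C1 and C4-C5 rise to double bonds, and C1-C4 drops to a single bond. I commit to that bookkeeping and go back to the forecaster.

The forecaster expected both bonds to break in one concerted step. It judged the step electronically demanding even with the gain in conjugation. It guessed a figure for the barrier on those terms. The forecaster reasoned that the chlorophenyl group would take up any radical or cationic character developing on C5. It expected the C5-S8 distance to be noticeably longer than the C2-S8 distance at the transition state. Both bonds should be stretched beyond a normal carbon-sulfur single bond, but they should stop short of being severed. The forecaster argued that the diene would be only partly formed at that point and the sulfur dioxide still bound. It concluded that the transition state would be central.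

Now the calculation. I take the bonds one at a time, starting at the methylene end. The computed structure opens with C2-S8 measuring 1.84 Å at the reactant end of the path. Next comes C2-S8 measuring 2.24 Å at the transition state, and the forecast of 2.25 Å for C2-S8 is 0.01 Å longer than the calculated value and counts as a hit.

I move to the bond on the aryl-bearing carbon. The optimised geometry opens with C5-S8 measuring 1.89 Å at the reactant end of the path. Then comes C5-S8 measuring 2.47 Å at the transition state, and the forecast of 2.55 Å for C5-S8 is 0.08 Å longer than the calculated value and counts as a hit. I set the two side by side. C5-S8 at the transition state, 2.47 Å, is longer than C2-S8, 2.24 Å.

I check the motion that crosses the saddle. The structure carries a single imaginary frequency of 318i cm-1. Of the stretching of the two breaking bonds in the imaginary mode, C2-S8 makes up 65%.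

Geometry is done for now. I turn to the height of the climb, and I need a convention before I quote any energy. What follows is electronic energy at ωB97M-V/def2-TZVP on geometries from B3LYP-D3(BJ)/def2-SVP in the gas phase wherever nothing else is named, with each barrier counted from the minimum at the reactant end of the path. I want more than one functional on this question. Keeping the structures of the saddle point and of the minima on both sides as B3LYP-D3(BJ)/def2-SVP gave them, the barrier in electronic energy above the minimum at the reactant end of the path in the gas phase is 18.5 kcal/mol at B3LYP-D3(BJ)/def2-SVP, 23.7 kcal/mol at B3LYP-D3(BJ)/def2-TZVP, 31.6 kcal/mol at PBE0-D3(BJ)/def2-TZVP, 29.1 kcal/mol at ωB97X-D/6-311+G(d,p) and 33.8 kcal/mol at ωB97M-V/def2-TZVP. The blind forecast of 34.0 kcal/mol for the barrier in electronic energy above the minimum at the reactant end of the path at ωB97M-V/def2-TZVP//B3LYP-D3(BJ)/def2-SVP in the gas phase lies 0.2 kcal/mol over the calculated value and counts as a hit.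

I also want the other end of the path. The step comes out with a reaction energy of 13.7 kcal/mol in electronic energy between the minima at the two ends of the path at ωB97M-V/def2-TZVP//B3LYP-D3(BJ)/def2-SVP in the gas phase.

Does a surrounding continuum move the barrier? Going from the gas phase to the SMD (solvation model based on density) continuum model of acetonitrile at B3LYP-D3(BJ)/def2-SVP, in electronic energy, raises the barrier, counted from the reactant at its lowest located minimum, by 1.5 kcal/mol. Going from the gas phase to the SMD (solvation model based on density) continuum model of toluene at B3LYP-D3(BJ)/def2-SVP, in electronic energy, moves the barrier, counted from the reactant at its lowest located minimum, by 0.6 kcal/mol, which counts as about the same.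

One question remains, and it needs one more convention. Charges are IAO charges and bond orders are Wiberg bond orders in the IAO basis, at B3LYP-D3(BJ)/def2-SVP. The sulfur atom gives me S8 with a charge of 1.89 e at the reactant end of the path against S8 with a charge of 1.49 e at the transition state.

Now I go through the bonds again, this time by order. The two breaking bonds show a bond order of 0.39 for C2-S8 and a bond order of 0.25 for C5-S8. The carbon chain shows a bond order of 1.34 for C2-C1, a bond order of 1.35 for C4-C5 and a bond order of 1.52 for C1-C4. I put these on a common scale. C2-S8 stands at 48% of its change in bond order, and C5-S8 stands at 66% of its change in bond order. On average the two breaking bonds stand at 57% of their change in bond order. The calculation assigns a synchronicity of 0.85 at the transition state. The blind forecast that the transition state would be central holds: this is a central transition state.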